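The question is which bonds change in the step `CO[C@H:6]1[CH2:9][C:2](c2ccccc2)=[N:3]1>>CO/[CH:6]=[N:3]/[C:2](c1ccccc1)=[CH2:9]` and how high its barrier is.

The reactant `CO[C@H:6]1[CH2:9][C:2](c2ccccc2)=[N:3]1` is a four-membered ring of three carbons and one nitrogen. C6 carries the methoxy group and one hydrogen, and it is bonded to N3 and to C9. C9 is a methylene carbon with no substituent, and it links C6 to C2. C2 carries the phenyl group and is joined to N3 by the one double bond of the ring. The oxygen of the methoxy group stands on a carbon next to the ring nitrogen, and the phenyl group stands on the carbon at the other end of that nitrogen's double bond. C6 has four different neighbours and is the one stereocentre of the reactant.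

The product `[CH2:9]=[C:2](/[N:3]=[CH:6]/OC)c1ccccc1` has no ring apart from its phenyl group. Its backbone is an open chain that runs from the methoxy oxygen through C6, N3 and C2 to C9, which is now a terminal methylene. From C6 to C9 the bonds read double, single, double: C6 to N3, N3 to C2, C2 to C9. The phenyl group is still on C2, the methoxy group is still on C6, and C6 keeps its hydrogen, with three neighbours in place of four.

Setting the two drawings side by side gives the change. One molecule goes in, one comes out, and the atoms are the same, so the step is an isomerisation. C9-C6 breaks, and that is the one bond lost. C9-C2 rises to a double bond, N3-C6 rises to a double bond, and C2-N3 drops to a single bond. All four atoms of the ring take part, while the bonds to the phenyl and methoxy groups stay as drawn.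

How high is the barrier to opening the ring? No structure was relaxed in a solvent: each number there rests on single points at the gas-phase geometries and is set against the gas phase; energies are electronic, at B3LYP-D3(BJ)/def2-SVP, the barrier counted from the minimum at the reactant end of the path; 0.5 kcal/mol or less counts as about the same. The ring opening has a barrier of 21.0 kcal/mol in the gas phase in the calculation. Acetonitrile raises the barrier by 1.0 kcal/mol in the conductor-like model and raises it by 1.6 kcal/mol in SMD. Toluene raises the barrier by 0.5 kcal/mol in the conductor-like model and raises it by 1.0 kcal/mol in SMD: the first counts as about the same as in the gas phase. In the conductor-like model the barrier comes out about the same in acetonitrile and in toluene: 0.5 kcal/mol apart. By charge is meant the IAO charge. The labelled atoms as drawn are C6, the ring carbon with the methoxy group, C9, the methylene carbon, C2, the ring carbon with the phenyl group, and N3, the ring nitrogen; at them C9-C6 breaks, C9-C2 rises to a double bond, N3-C6 rises to a double bond, and C2-N3 drops to a single bond. At the transition state the labelled atoms bear 0.12 e more charge, signs aside, than at the reactant end of the path. Take 100 steps computed alike whose labelled atoms bear over 0.10 e more charge, signs aside, at the transition state: acetonitrile in the conductor-like model lowers the barrier in 64 of them, leaves it about the same in 21 and raises it in 15; this step is among the 15 with the higher barrier; in SMD acetonitrile raises this step's barrier.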